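Which bonds change between the labelled atoms in the step `COc1cccc([C:9](=[O:1])[SiH3:6])c1>>COc1cccc([C:9][O:1][SiH3:6])c1`, and how high is its barrier? In the reactant `COc1cccc([C:9](=[O:1])[SiH3:6])c1`, the reacting carbon C9 carries three groups: the oxygen O1, joined by a double bond; a silyl group, whose silicon Si6 bears three hydrogens; and a benzene ring with a methoxy group meta to C9. Both ring positions next to the carbon bearing C9 carry hydrogen. The step drawn here, read from left to right, is a 1,2-shift of silicon from carbon to oxygen in an acylsilane. The product is `COc1cccc([C:9][O:1][SiH3:6])c1`. The new bond is Si6-O1, between the silicon and the oxygen. Si6-C9 breaks, and the silicon passes from C9 to O1. C9-O1 drops to a single bond. O1 in the product carries two single bonds, one to C9 and one to Si6. C9 in the product has two bonded neighbours, O1 and the benzene ring, and it carries no hydrogen and no formal charge: it is drawn as a carbene carbon. Each barrier stands above the reactant at its lowest located minimum; the structures are the gas-phase ones throughout, and a solvent model is laid on them in single-point calculations; the level is B3LYP-D3(BJ)/def2-SVP throughout, and the kind of energy is electronic. This step has a barrier of 36.3 kcal/mol in the gas phase and one of 36.6 kcal/mol in a conductor-like polarizable continuum model of toluene: a change of +0.3 kcal/mol. Looking at all 105 counted steps of this class, the shift of the barrier has +0.5 kcal/mol as its median and +0.1 kcal/mol to +0.9 kcal/mol as the span of eight in ten; this step is one of the counted; it lies within that span. Where a further step of this class comes in, the barrier in the conductor-like model of toluene is estimated as the one in the gas phase plus 0.5 kcal/mol; the margin on that is 0.4 kcal/mol (so far does the span reach from its median); the margin tells how well the one medium's barrier can stand in for the other's, nothing on the continuum model's accuracy; more than half of the median shift is margin here (0.4 kcal/mol of 0.5 kcal/mol): the direction carries to a further step, the size much less so. Worked through for this step, 36.3 kcal/mol plus 0.5 kcal/mol equals 36.8 kcal/mol; in the conductor-like model of toluene the calculation finds 36.6 kcal/mol, a distance of 0.2 kcal/mol, inside the margin; had nothing been added, 0.3 kcal/mol would lie between the two.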